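How high is the barrier of this step, given that one saddle point can be quoted as several different numbers?

Start with the drawing: `CC/[CH:1]=[N+:2](/C)[O-:5].C[C:3](C)=[CH:4]C(F)F>>CC[C@H:1]1[N:2](C)[O:5][C@H:4](C(F)F)[C:3]1(C)C`. C1 carries an ethyl group and is double-bonded to N2, and N2 bears a methyl group and O5. On the other partner, C3 carries two methyl groups, and C4 carries the difluoromethyl group.

The step drawn here, read from left to right, is a 1,3-dipolar cycloaddition of a nitrone to an alkene.

The new bonds are C1-C3 and O5-C4. C3-C4 drops to a single bond, and C1-N2 drops to a single bond. The product holds C1, N2, O5, C4 and C3 in a ring of five atoms.

The forecaster reasoned that the ethyl group on C1 and the two methyl groups on C3 would press against each other. It thought that the difluoromethyl group would activate C4 only mildly toward O5. The forecaster argued that trading two pi bonds for two new single bonds should be strongly exothermic, and that the ring with its quaternary carbon should offset part of that.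

Now we need a convention: unless something else is named, barriers are counted from the separated molecules and given in electronic energy, in the gas phase, at ωB97M-V/def2-TZVP//B3LYP-D3(BJ)/def2-SVP. On that footing, the calculation arrives at a barrier of 18.8 kcal/mol in electronic energy above the separated molecules at ωB97M-V/def2-TZVP//B3LYP-D3(BJ)/def2-SVP in the gas phase. As for the height of this climb, the blind forecast of 18.0 kcal/mol for the barrier in electronic energy above the separated molecules at ωB97M-V/def2-TZVP//B3LYP-D3(BJ)/def2-SVP in the gas phase proved 0.8 kcal/mol too low, which counts as a hit.

Now move the zero. Start from the minimum that the two partners form on meeting, and the same saddle point comes out with a barrier of 25.1 kcal/mol in electronic energy above the complex of the two partners at ωB97M-V/def2-TZVP//B3LYP-D3(BJ)/def2-SVP in the gas phase.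

The method that produced the geometries can measure the distance between the two zeros. Counted from the complex of the two partners the barrier in electronic energy at B3LYP-D3(BJ)/def2-SVP in the gas phase is 9.7 kcal/mol higher than counted from the separated molecules. One caution: in a basis of this size each partner borrows the other's basis functions once the two are close, which lowers the complex and the transition state by a few kcal/mol against the separated molecules (basis-set superposition).

Next, keep the structures and swap the method. Keeping the structures of the saddle point and of the minima on both sides as B3LYP-D3(BJ)/def2-SVP gave them, the barrier in electronic energy above the separated molecules in the gas phase is 11.7 kcal/mol at B3LYP-D3(BJ)/def2-SVP, 11.0 kcal/mol at PBE0-D3(BJ)/def2-SVP, 14.0 kcal/mol at ωB97X-D/def2-SVP and 18.8 kcal/mol at ωB97M-V/def2-TZVP. Taking the shifts one at a time, with B3LYP-D3(BJ)/def2-SVP as the reference, PBE0-D3(BJ)/def2-SVP//B3LYP-D3(BJ)/def2-SVP moves the barrier, counted from the separated molecules, by no more than 0.7 kcal/mol, in electronic energy in the gas phase: the two values count as about the same. The third functional stands apart: with B3LYP-D3(BJ)/def2-SVP as the reference, ωB97X-D/def2-SVP//B3LYP-D3(BJ)/def2-SVP gives a barrier, counted from the separated molecules, that is 2.3 kcal/mol higher, in electronic energy in the gas phase.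

Last comes the surrounding medium, with two continuum treatments for each of two solvents. At B3LYP-D3(BJ)/def2-SVP, in electronic energy, a conductor-like polarizable continuum model of acetonitrile in place of the gas phase raises the barrier, counted from the separated molecules, by 4.4 kcal/mol, and at B3LYP-D3(BJ)/def2-SVP, in electronic energy, the SMD (solvation model based on density) continuum model of acetonitrile in place of the gas phase raises the barrier, counted from the separated molecules, by 4.3 kcal/mol. Turning to the other solvent, at B3LYP-D3(BJ)/def2-SVP, in electronic energy, a conductor-like polarizable continuum model of toluene in place of the gas phase raises the barrier, counted from the separated molecules, by 2.4 kcal/mol, and at B3LYP-D3(BJ)/def2-SVP, in electronic energy, the SMD (solvation model based on density) continuum model of toluene in place of the gas phase raises the barrier, counted from the separated molecules, by 2.9 kcal/mol.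

Where does the step lead? The path ends with a reaction energy of -15.1 kcal/mol in electronic energy between the minima at the two ends of the path at B3LYP-D3(BJ)/def2-SVP in the gas phase. The same path carries a reaction energy of -21.1 kcal/mol in electronic energy between the minima at the two ends of the path at ωB97M-V/def2-TZVP//B3LYP-D3(BJ)/def2-SVP in the gas phase. The calculation also finds a reaction energy of -30.4 kcal/mol in electronic energy between the separate, relaxed molecules of the two sides at ωB97M-V/def2-TZVP//B3LYP-D3(BJ)/def2-SVP in the gas phase. The blind forecast of -30.0 kcal/mol for the reaction energy in electronic energy between the separate, relaxed molecules of the two sides at ωB97M-V/def2-TZVP//B3LYP-D3(BJ)/def2-SVP in the gas phase proved 0.4 kcal/mol too high, which counts as a hit.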